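What sits on the reacting atoms? I read that off the drawing. One molecule is `C[C:8]#[N+:2][CH2-:4]`. C8 carries a methyl group and is joined to N2. N2 has the formal positive charge. C4 is a methylene end with the formal negative charge, and it hangs on N2. The other molecule is `C1CO[CH:6]=[CH:5]C1`. It is a six-membered ring with one oxygen atom. C6 carries that ring oxygen. C5 is its neighbour across the double bond, and C5 carries a ring methylene. So one carbon of the double bond has an oxygen on it and the other has a carbon on it. The two carbon ends of the open-chain molecule, C4 and C8, must each find a partner among C5 and C6. That leaves a fork with two ways.

I write down one way. Path 1 is `C[C:8]#[N+:2][CH2-:4].C1CO[CH:6]=[CH:5]C1>>C[C:8]1=[N:2][CH2:4][C@@H:6]2OCCC[C@H:5]12`. Here C8-C5 forms and C4-C6 forms. Now the other way. Path 2 is `C[C:8]#[N+:2][CH2-:4].C1CO[CH:6]=[CH:5]C1>>C[C:8]1=[N:2][CH2:4][C@@H:5]2CCCO[C@H:6]12`. Here C8-C6 forms and C4-C5 forms. On both paths C5-C6 drops to a single bond and C8-N2 drops from a triple to a double bond. Each product is drawn with a new five-membered ring fused to the old ring. C6 keeps the ring oxygen on both paths. Its new neighbour is C4 on path 1 and C8 on path 2. That is the whole fork.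

Now the expectation from the structures alone. The forecaster pictured the dipole as strongly polarised. It reasoned that C4 would be the carbanionic end and C8 the electron-poor end. The forecaster reasoned that the ring oxygen would push electron density onto C5. It thought that C6 would then be the electron-poor end of the double bond. The forecaster expected that the main orbital interaction would pair C8 with C5. The forecaster expected that the charge match would pair C4 with C6. The forecaster argued that path 2 would be a mismatch of like ends. The forecaster expected that path 1 would have the lower barrier. It guessed a size for the gap as well.

Unless the sentence names something else, read every energy as electronic energy at ωB97M-V/def2-TZVP on geometries from B3LYP-D3(BJ)/def2-SVP in the gas phase and every barrier as measured from the separated molecules. On the order of the two barriers, the blind forecast that path 1 would have the lower barrier does not hold: the barrier in electronic energy above the separated molecules at ωB97M-V/def2-TZVP//B3LYP-D3(BJ)/def2-SVP in the gas phase on path 1, 13.2 kcal/mol, is higher than that on path 2, 12.0 kcal/mol. The blind forecast of 3.0 kcal/mol for the gap by which path 1 would lie below the other, both barriers taken in electronic energy above the separated molecules at ωB97M-V/def2-TZVP//B3LYP-D3(BJ)/def2-SVP in the gas phase, came out 4.2 kcal/mol too large.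

I go to the saddle points now. One definition comes along: by bond order is meant the Wiberg bond order in the IAO basis, by charge the IAO charge, at B3LYP-D3(BJ)/def2-SVP. I take path 1. Its saddle point shows C8-C5 at 2.39 Å and C4-C6 at 2.42 Å at the transition state of path 1. At the transition state of path 1, C4-C6 and C8-C5 are about equally far along. I turn to path 2. Here C8-C6 at the transition state of path 2, 2.30 Å, is shorter than C4-C5, 2.53 Å. C8-C6 and C4-C5 are about equally far along at the transition state of path 2. One reading covers both saddle points. The transition state is early in both paths.

Charges are next. The two paths are about the same in the charge on C8 and the charge on C4, all at the transition state. I look at C5 and C6 on each path. Path 1 carries -0.23 e on C5 at the transition state of path 1 and 0.02 e on C6. Path 2 carries -0.25 e on C5 at the transition state of path 2 and 0.04 e on C6.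

Now I commit to the comparison of the two paths. Path 2 is favoured over path 1, of the paths computed, and the barrier in electronic energy above the separated molecules at ωB97M-V/def2-TZVP//B3LYP-D3(BJ)/def2-SVP in the gas phase of path 2 lies 1.2 kcal/mol below that of path 1.

The product side is still open. The reaction energy in electronic energy between the separate, relaxed molecules of the two sides at ωB97M-V/def2-TZVP//B3LYP-D3(BJ)/def2-SVP in the gas phase on path 1, -72.9 kcal/mol, and that on path 2, -73.7 kcal/mol, are about the same.

One check remains, at the level used for the geometries. The barrier in electronic energy above the separated molecules at B3LYP-D3(BJ)/def2-SVP in the gas phase on path 2, 8.7 kcal/mol, is lower than that on path 1, 9.8 kcal/mol.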